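How high is the barrier to turning this amide, and how far does its axis stretch on the way up? Look at the drawing: `C1(CC1)c1cc2n(C)[c:3](nc2c(C(F)(F)F)c1)[C:1](=[O:2])[N:6]1[CH2:5]C(N(C[CH2:4]1)[C@H]1CC[C@H](O)CC1)=O`

You can see that C1 is bonded to O2, to C3 and to N6, and the moving part is C1-N6. C3 belongs to a five-membered ring that carries a methyl group on its neighbouring nitrogen and is fused to a benzene ring bearing cyclopropyl and trifluoromethyl groups. N6 sits in a six-membered lactam ring, where C4 and C5 are its two methylene neighbours and C5 stands beside the ring carbonyl. No bond forms or breaks: this is a turn about the bond from carbon to nitrogen in a tertiary amide. Where do the geometries and energies come from? Both energies and geometries were taken from a neural network potential named OrbMol v2.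

The forecaster took the barrier to be the price of breaking the donation from the lone pair of N6 into C1-O2. The forecaster judged that the lactam carbonyl beside C5 made N6 a weaker donor and that the aromatic group on C1 competed for the same carbonyl, and both points pushed the barrier below that of a simple dialkyl amide. The forecaster also reasoned that the ring methyl beside C3 strained the starting form and that turning about the axis released part of that strain. Against these, the forecaster weighed the electron-poor C3, which seemed to make C1 hungrier for donation from nitrogen and to raise the barrier somewhat. The gas phase, in the forecaster's view, gave the polar form no outside help, which kept the barrier moderate. On balance the forecaster settled on a moderate figure and pictured N6 pyramidalising at the saddle, with the axis stretching almost to a single bond.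

What did the calculation give you? The zero is the starting form, with gas-phase electronic energy, if nothing else is said. The climb is a 20.0 kcal/mol barrier in electronic energy. A single initial conformer stands behind the barrier. The same climb carries a barrier of 19.5 kcal/mol in free energy at 298 K, low modes treated after Grimme. Only one of the two ways over the top was followed. On the barrier in electronic energy the forecaster gave 14.5 kcal/mol, which is 5.5 kcal/mol too low. And where does the step end? End minus start comes to -0.6 kcal/mol in electronic energy, and the two count as level, and the free energy of the step at 298 K comes to -1.0 kcal/mol. The potential was trained to match ωB97M-V in def2-TZVPD.

How does the motion run? C5 and C4 trade places: C5 is on the side of O2 in the form it leaves, C4 in the form it reaches. In the form it leaves the torsion angle O2-C1-N6-C4 is about 175°, at the saddle point 65°, in the form it reaches about 5°, and the torsion angle O2-C1-N6-C5 is about 0° in the form it leaves, -65° at the saddle and about -170° in the form it reaches. At the transition state both groups on N6 lean toward O2, one on each face of the carbonyl plane. C3-C1 turns as well on the way. And what happens to the axis itself? C1-N6 is 1.36 Å in the form it leaves, 1.42 Å at the transition state and 1.35 Å in the form it reaches. For the axis at the saddle point the guess came to 1.45 Å, 0.03 Å too long. The total of the bond angles around N6 moves from 360° through about 340° in the transition state to 360°. What about the bonds around C1? C1-O2 is 1.22 Å in the form it leaves, 1.21 Å at the transition state and 1.23 Å in the form it reaches. C1-C3 stands at 1.48 Å at the saddle, against 1.50 Å in the form it leaves and 1.50 Å in the form it reaches.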